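In `C[C:8](=[O:1])[C:4](c1cccnc1)=[C:3]=[O:6]`, C8 carries a methyl group and the carbonyl oxygen O1, its neighbour C4 carries a pyridine ring, and C3, doubly bonded to C4, holds the oxygen O6. In `CO[C:7]#[CH:10]`, C7 carries a methoxy group and C10, at the other end of the triple bond, carries one hydrogen.

What do these two molecules become? The product is `CO[c:7]1[o:1][c:8](C)[c:4](-c2cccnc2)[c:3](=[O:6])[cH:10]1`. Two bonds form, O1-C7 and C3-C10, and close a ring of six atoms: O1, C7, C10, C3, C4 and C8. The methoxy group ends up on C7, beside the ring oxygen O1, the methyl group on C8 and the pyridine ring on C4, while O6 stays on C3 as a carbonyl oxygen. As drawn, from left to right, this step is a [4+2] cycloaddition of an alpha-oxoketene with an alkyne to a 4H-pyran-4-one.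

At which level were the structures found? The saddle point and the minima on both sides were optimised at B3LYP-D3(BJ)/def2-SVP in gas phase, and each other level here is a single point on those structures. Two questions stay open: how high does the barrier stand, and how far does its number differ from one level to the next? Unless something else is named, an energy here is an electronic energy at B3LYP-D3(BJ)/def2-SVP in the gas phase, and a barrier is counted from the separated molecules.

What does each other level do to the barrier? A change of basis set alone comes first: going from B3LYP-D3(BJ)/def2-SVP to B3LYP-D3(BJ)/def2-TZVP//B3LYP-D3(BJ)/def2-SVP, in electronic energy in the gas phase, raises the barrier, counted from the separated molecules, by 2.8 kcal/mol. Another functional with another basis set is next: going from B3LYP-D3(BJ)/def2-SVP to M06-2X/6-31G(d)//B3LYP-D3(BJ)/def2-SVP, in electronic energy in the gas phase, raises the barrier, counted from the separated molecules, by 2.6 kcal/mol. Then comes a change of functional alone: going from B3LYP-D3(BJ)/def2-SVP to ωB97X-D/def2-SVP//B3LYP-D3(BJ)/def2-SVP, in electronic energy in the gas phase, raises the barrier, counted from the separated molecules, by 3.4 kcal/mol. The last of the levels changes functional and basis set: going from B3LYP-D3(BJ)/def2-SVP to ωB97X-D/def2-TZVP//B3LYP-D3(BJ)/def2-SVP, in electronic energy in the gas phase, raises the barrier, counted from the separated molecules, by 6.4 kcal/mol.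

How high is the barrier itself? In the calculation, keeping the structures of the saddle point and of the minima on both sides as B3LYP-D3(BJ)/def2-SVP gave them, the barrier in electronic energy above the separated molecules in the gas phase is 5.6 kcal/mol at B3LYP-D3(BJ)/def2-SVP, 8.4 kcal/mol at B3LYP-D3(BJ)/def2-TZVP, 8.2 kcal/mol at M06-2X/6-31G(d), 9.0 kcal/mol at ωB97X-D/def2-SVP and 12.0 kcal/mol at ωB97X-D/def2-TZVP.

And the energy of the step as a whole? The calculation returns a reaction energy in electronic energy between the separate, relaxed molecules of the two sides at B3LYP-D3(BJ)/def2-SVP in the gas phase that comes to -76.9 kcal/mol. Next comes a reaction energy in electronic energy between the separate, relaxed molecules of the two sides at B3LYP-D3(BJ)/def2-TZVP//B3LYP-D3(BJ)/def2-SVP in the gas phase that comes to -69.2 kcal/mol. After it stands a reaction energy in electronic energy between the separate, relaxed molecules of the two sides at M06-2X/6-31G(d)//B3LYP-D3(BJ)/def2-SVP in the gas phase that comes to -79.2 kcal/mol. The remaining two values are a reaction energy in electronic energy between the separate, relaxed molecules of the two sides at ωB97X-D/def2-SVP//B3LYP-D3(BJ)/def2-SVP in the gas phase that comes to -80.5 kcal/mol and a reaction energy in electronic energy between the separate, relaxed molecules of the two sides at ωB97X-D/def2-TZVP//B3LYP-D3(BJ)/def2-SVP in the gas phase that comes to -72.8 kcal/mol.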